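Which groups sit on the reacting atoms of `COc1ccccc1[C-:6]([CH:5]=[CH2:2])[N+:7]#[C:1]C>>COc1ccccc1[C:6]1=[CH:5][CH2:2][C:1](C)=[N:7]1`?

As drawn, from left to right, this step is a 1,5-electrocyclisation of a C-vinyl nitrile ylide.

What does the reactant carry at each atom? C1 bears a methyl group and is triply bonded to N7, which carries the formal positive charge. C6, on the other side of N7, carries the formal negative charge. It bears an aryl group, a phenyl ring with a methoxy group ortho to the point of attachment. C6 also bears the vinyl group, whose inner carbon is C5 and whose terminal methylene carbon is C2.

Which bonds change between these atoms? One bond forms: C1-C2, between the methyl-bearing carbon and the vinyl terminus. C1-N7 drops to a double bond. C5-C2 drops to a single bond. C6-C5 rises to a double bond.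

What is new in the product? `COc1ccccc1[C:6]1=[CH:5][CH2:2][C:1](C)=[N:7]1` is a neutral five-membered ring closed by the new bond, with C2 now a ring methylene and C1 a ring carbon bearing the methyl group.

One level throughout, B3LYP-D3(BJ)/def2-SVP, gas phase, geometries and harmonic frequencies included; in this class one molecule passes through the saddle point; each barrier is taken from the reactant at its lowest located minimum.

At absolute zero the vibrations still hold energy, the zero-point energy; its change up to the saddle point corrects the electronic barrier.

-0.4 kcal/mol: that is the correction of this step, whose barrier is 11.1 kcal/mol in electronic energy and 10.7 kcal/mol with zero-point energy.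

Counted over 73 of the class's steps, the correction has a median of -0.5 kcal/mol; the middle four fifths reach from -0.6 kcal/mol to -0.3 kcal/mol; the step told here lies inside that range.

With only the electronic barrier of a further step in hand: take off 0.5 kcal/mol, keep 0.2 kcal/mol as margin; at least four of five counted steps lay inside.

Here: 10.6 kcal/mol with the median correction, 10.7 kcal/mol by the calculation: 0.1 kcal/mol apart, inside the margin.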